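Notes to self on the furan and aldehyde series. One position varies: the group on the methylene carbon next to the aldehyde carbon. Five groups are tried there, namely 3-furyl, fluoro, difluoromethyl, methoxycarbonyloxy and 2-furyl, and the other partner stays the furan `CSc1ccco1` throughout.

Take the 3-furyl member as the drawn case: `CS[c:1]1o[cH:2][cH:6][cH:7]1.c1cc(C[CH:8]=[O:9])co1>>CS[C@@:1]12O[C@@H:2]([CH:6]=[CH:7]1)[C@H:8](Cc1ccoc1)[O:9]2`. In the furan, C1 carries the sulfur and stands next to the ring oxygen. C2 stands on the other side of that oxygen, C6 is bonded to C2, and C7 is bonded to C1. In the aldehyde, C8 is the carbonyl carbon and O9 its oxygen. Two bonds form in every member, C2-C8 and C1-O9. In the product, C1 and C2 are linked three ways: through the old ring oxygen, through C7 and C6, and through O9 and C8. As drawn, C6-C7 rises to a double bond, while C2-C6, C7-C1 and C8-O9 each drop to a single bond. At the transition state the reacting atoms form a ring of six atoms in each member.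

The other aldehydes are `[O:9]=[CH:8]CF`, `[O:9]=[CH:8]CC(F)F`, `COC(=O)OC[CH:8]=[O:9]` and `[O:9]=[CH:8]Cc1ccco1`. The varying group stands on the methylene carbon, and that methylene carbon stands on C8. One carbon lies between the group and the reacting atoms in all five. Sorting by the atom that joins the group to the methylene carbon gives two sets. In the 3-furyl, difluoromethyl and 2-furyl members that atom is a carbon. In the fluoro member it is a fluorine, and in the methoxycarbonyloxy member an oxygen. Inside the carbon set, two groups are furan rings that differ in the place of attachment: the 2-furyl ring is joined through the carbon next to its oxygen, the 3-furyl ring through the carbon one atom on. The difluoromethyl member carries its two fluorines on a carbon of their own, whereas the fluoro member has its one fluorine on the methylene carbon itself.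

Open questions to work through. How high is the climb for each group? Does some second quantity change from member to member along with it? Which of the two new bonds has come further at the transition state?

Barriers now. Energies are given in electronic energy at ωB97M-V/def2-TZVP//B3LYP-D3(BJ)/def2-SVP in the gas phase and a barrier is counted from the separated molecules, unless something else is named. Each member's transition state is the exo one; the endo paths are not compared here. The lowest barrier in electronic energy above the separated molecules at ωB97M-V/def2-TZVP//B3LYP-D3(BJ)/def2-SVP in the gas phase in the series is 17.0 kcal/mol, for the fluoro member. The 3-furyl partner faces a 20.0 kcal/mol barrier in electronic energy above the separated molecules at ωB97M-V/def2-TZVP//B3LYP-D3(BJ)/def2-SVP in the gas phase for the 3-furyl member. Turning to the two groups still open besides the 2-furyl ring, the barrier in electronic energy above the separated molecules at ωB97M-V/def2-TZVP//B3LYP-D3(BJ)/def2-SVP in the gas phase for the difluoromethyl member, 18.7 kcal/mol, and that for the methoxycarbonyloxy member, 18.2 kcal/mol, are about the same. The 2-furyl ring comes with a 19.0 kcal/mol barrier in electronic energy above the separated molecules at ωB97M-V/def2-TZVP//B3LYP-D3(BJ)/def2-SVP in the gas phase for the 2-furyl member. The five barriers span a range of 3.0 kcal/mol between the lowest and the highest value of the barrier in electronic energy above the separated molecules at ωB97M-V/def2-TZVP//B3LYP-D3(BJ)/def2-SVP in the gas phase in the series. With the energies taken from the geometry calculation, the series shows a range of 3.7 kcal/mol between the lowest and the highest value of the barrier in electronic energy above the separated molecules at B3LYP-D3(BJ)/def2-SVP in the gas phase in the series.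

Does the reaction energy change along with the barrier? Going through the members one at a time, the fluoro aldehyde comes out with a reaction energy of -2.8 kcal/mol in electronic energy between the separate, relaxed molecules of the two sides at ωB97M-V/def2-TZVP//B3LYP-D3(BJ)/def2-SVP in the gas phase for the fluoro member. The 3-furyl partner has a reaction energy of -1.0 kcal/mol in electronic energy between the separate, relaxed molecules of the two sides at ωB97M-V/def2-TZVP//B3LYP-D3(BJ)/def2-SVP in the gas phase for the 3-furyl member. Next to it goes a reaction energy of -2.1 kcal/mol in electronic energy between the separate, relaxed molecules of the two sides at ωB97M-V/def2-TZVP//B3LYP-D3(BJ)/def2-SVP in the gas phase for the difluoromethyl member. The carbon set aside for a moment, the oxygen-linked group gives a reaction energy of -1.5 kcal/mol in electronic energy between the separate, relaxed molecules of the two sides at ωB97M-V/def2-TZVP//B3LYP-D3(BJ)/def2-SVP in the gas phase for the methoxycarbonyloxy member. The remaining group has a reaction energy of -1.8 kcal/mol in electronic energy between the separate, relaxed molecules of the two sides at ωB97M-V/def2-TZVP//B3LYP-D3(BJ)/def2-SVP in the gas phase for the 2-furyl member.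

Next quantity: how the two new bonds share the change at the transition state. The bond orders are of Wiberg's kind, in the IAO basis, at B3LYP-D3(BJ)/def2-SVP. Which one has come further? In the drawn case, C2-C8 has covered 71% of the way to its product bond order at the transition state of the 3-furyl member, and C1-O9 has covered 34% of the way to its product bond order. At the transition state of the fluoro member, C1-O9 is less advanced than C2-C8. For the difluoromethyl group, C2-C8 has covered 71% of the way to its product bond order at the transition state of the difluoromethyl member, and C1-O9 has covered 32% of the way to its product bond order.

How evenly do the bonds change, member by member? The difluoromethyl group shows a synchronicity of 0.62 at the transition state of the difluoromethyl member. The other four are worth writing down as well: a synchronicity of 0.64 at the transition state of the fluoro member, a synchronicity of 0.64 at the transition state of the 3-furyl member and a synchronicity of 0.64 at the transition state of the methoxycarbonyloxy member, and then a synchronicity of 0.64 at the transition state of the 2-furyl member.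

One length is worth keeping too, the carbon-carbon distance across the forming bond. The optimised structures have C2-C8 measuring 1.76 Å at the transition state of the fluoro member, C2-C8 measuring 1.77 Å at the transition state of the 3-furyl member and C2-C8 measuring 1.77 Å at the transition state of the methoxycarbonyloxy member. The two left over have C2-C8 measuring 1.77 Å at the transition state of the 2-furyl member and C2-C8 measuring 1.78 Å at the transition state of the difluoromethyl member.

Where does all this put the transition state on the path? The two forming bonds have made 51% of their change in bond order on average, and the two forming bonds have made 52% of their change in bond order on average at the transition state of the fluoro member. The transition state is central in all five members.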